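`Cl[C:5]#[N+:8][O-:6].C[C:7](C)=[S:1]>>C[C:7]1(C)[O:6][N:8]=[C:5](Cl)[S:1]1`

`Cl[C:5]#[N+:8][O-:6].C[C:7](c1ncco1)=[S:1]>>C[C@:7]1(c2ncco2)[O:6][N:8]=[C:5](Cl)[S:1]1`

Taken from left to right as drawn, the one reaction is a 1,3-dipolar cycloaddition of a nitrile oxide to a thiocarbonyl group and so is the other.

Both reactions have one and the same molecule on the left-hand side: the nitrile oxide with chlorine on C5, drawn as the chain C5, N8, O6 with a triple bond C5-N8, a positive charge on N8 and a negative charge on O6. Its partner on that side is a thiocarbonyl compound with a double bond between S1 and C7. The right-hand side of each reaction is one neutral molecule, built around a five-membered ring of S1, C5, N8, O6 and C7. Two bonds stand there that the left-hand side lacks: C5-S1 and O6-C7. No bond is gone entirely as drawn: S1-C7 drops to a single bond, and C5-N8 drops from a triple to a double bond. One group is changed. The methyl member has a methyl group on C7 where the oxazol-2-yl member has an oxazol-2-yl group, a five-membered ring joined to C7 through its carbon between ring oxygen and ring nitrogen. On both sides this group sits directly on C7, an atom whose bonds change: on the left-hand side on the thiocarbonyl carbon, on the right-hand side on the ring carbon bonded to O6 and S1.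

One definition serves both members: right-hand side less left-hand side, taken between the separate, relaxed molecules of the two sides; a difference of 1.0 kcal/mol or less is too close to call; above that, the lower reaction energy is the more negative or less positive one; the four reaction energies are electronic energies, computed at B3LYP-D3(BJ)/def2-SVP; structures are not part of the comparison: reactants and products are the gas-phase ones in both media. The reaction energies in the gas phase are -49.1 kcal/mol (the methyl member) and -43.1 kcal/mol (the oxazol-2-yl member); the methyl member's reaction energy is the lower of the two, by 6.0 kcal/mol. In a conductor-like polarizable continuum model of toluene, -48.0 kcal/mol is computed as the reaction energy of the methyl member, -41.9 kcal/mol as that of the oxazol-2-yl member: a difference of 6.1 kcal/mol, and the methyl member lies lower. The difference, the oxazol-2-yl member's reaction energy less the methyl member's, is itself a reaction energy: that of a formal exchange, the oxazol-2-yl member's reaction run forwards and the methyl member's run backwards. The shifts from the gas phase to the conductor-like model of toluene are +1.1 kcal/mol (the methyl member) and +1.2 kcal/mol (the oxazol-2-yl member); that takes the difference from +6.0 kcal/mol to +6.1 kcal/mol: a change of 0.1 kcal/mol. Within the class (83 counted pairs from 59 reactions), a reaction energy shifts by 1.0 kcal/mol in the median, a difference by 0.1 kcal/mol (sizes only); eight in ten differences change by 0.5 kcal/mol at most; a lower member is named in the gas phase in 55 pairs; in the conductor-like model of toluene that member stays lower in 53, gives way in none, and the call is too close in 2; this pair is part of that count. On a further pair from this class, no correction is applied: the difference in the gas phase is taken over in the conductor-like model of toluene, and eight times out of ten that misses by 0.5 kcal/mol or less; in 53 of the 55 ranked pairs the lower member stays the same; one reaction energy alone shifts by 1.0 kcal/mol in the median, at least double the 0.1 kcal/mol of a difference; what is measured is the change of medium, not the error of the continuum model. This pair's own difference changes by 0.1 kcal/mol between the two settings, within the rule's 0.5 kcal/mol; the methyl member stays the lower member, in the gas phase and in the conductor-like model of toluene.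

How often such an estimate holds was counted on some computed cases of the class; for further cases it may hold less often.

B3LYP-D3(BJ)/def2-SVP puts the gas-phase reaction energies too high: on the same geometries ωB97M-V/def2-TZVP gives -57.1 kcal/mol for the methyl member and -52.8 kcal/mol for the oxazol-2-yl member.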